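This case begins at the reactant end of the path, with the labelled reaction: `C[C@H:3](C1CCC1)[OH:4].C[N:5]=[CH2:1]>>C[C:3](C1CCC1)=[O:4].C[NH:5][CH3:1]`. As drawn, from left to right, this step is an uncatalysed transfer of two hydrogens from an alcohol to an imine. On the left, C3 carries a methyl group, a cyclobutyl group, H3 and O4, and O4 carries H4. In the imine, N5 carries a methyl group and is double-bonded to C1, a methylene end. Two bonds form, H3-C1 and H4-N5, and two break, H3-C3 and O4-H4. H3 thus passes from C3 to C1, and H4 from O4 to N5. C3-O4 rises to a double bond, and C1-N5 drops to a single bond. On the right, C3 carries no hydrogen and O4 carries none, while N5 bears the former H4 and C1 bears the former H3, so the imine has become an amine with two methyl groups on its nitrogen. The methyl group on C3, the methyl group on N5 and the cyclobutyl group stand alike on both sides of the arrow. The drawing says which atoms trade partners; it leaves open how high the path climbs and where along it the transition state stands.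

For the energies that follow, the setting, unless another is named: electronic energy, B3LYP-D3(BJ)/def2-SVP, the gas phase; a barrier is measured from the complex of the two partners. For the bonds, bond orders are Wiberg bond orders in the IAO basis. The atoms to watch on this path are H3 and H4. At 5% of the stretch of the path in which the bonds change the electronic energy at B3LYP-D3(BJ)/def2-SVP in the gas phase is 13.0 kcal/mol above the complex of the two partners, with H3-C1 at 1.83 Å (bond order 0.07), H4-N5 at 1.67 Å (0.14), H3-C3 at 1.11 Å (0.86), O4-H4 at 0.99 Å (0.74). The path runs in one stage.

Where does the transition state lie? The transition state is reached at 46% of the stretch of the path in which the bonds change. How far have the four forming and breaking bonds come there? The four forming and breaking bonds have made 47% of their change in bond order at the transition state, on average: by that measure (under 40% early, over 60% late) it is central; where it lies on the way, in per cent of the stretch, is another measure. How high does the path climb to reach it? The calculation gives a barrier of 27.3 kcal/mol at B3LYP-D3(BJ)/def2-SVP in the gas phase, in electronic energy, above the complex of the two partners. Beside it stands a barrier of 34.4 kcal/mol at ωB97M-V/def2-TZVP//B3LYP-D3(BJ)/def2-SVP in the gas phase, in electronic energy, above the complex of the two partners.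

The bonds to look at now are H3-C3 and O4-H4, the two that break. At 49% of the stretch of the path in which the bonds change the electronic energy at B3LYP-D3(BJ)/def2-SVP in the gas phase is 27.2 kcal/mol above the complex of the two partners, with H3-C1 at 1.50 Å (bond order 0.38), H4-N5 at 1.14 Å (0.60), H3-C3 at 1.30 Å (0.54), O4-H4 at 1.36 Å (0.29). The point at 49% of that stretch is not the path's end: its energy stands 35.4 kcal/mol above the minimum at the product end of the path. The step comes with a -8.2 kcal/mol reaction energy at B3LYP-D3(BJ)/def2-SVP in the gas phase, in electronic energy, between the minima at the two ends of the path.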